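What sits on the reacting atoms? The step as drawn is `C[C:5](C)=[S+:1][O-:3].COC[C:9](C(=O)OC)=[CH2:2]>>COC[C@@:9]1(C(=O)OC)[C:5](C)(C)[S:1][O:3][CH2:2]1`. C5 carries two methyl groups and is double-bonded to S1, which bears a positive formal charge; O3 on S1 bears a negative one. C9 carries the ester group and the methoxymethyl group, and C2 is an unsubstituted methylene end. As drawn, from left to right, this step is a 1,3-dipolar cycloaddition of a sulfine (a thiocarbonyl oxide) to an alkene. C5-C9 and O3-C2 are the two bonds that form, C5-S1 and C9-C2 each drop to a single bond, and the product holds a ring of five atoms: C9, C5, S1, O3 and C2.

What should one expect from these drawings alone? The forecaster reasoned that the ester group on C9 would make the alkene a good partner for the oxygen end, and that this should keep the barrier in check. It thought C5 and C9 would add to the barrier by both becoming quaternary. The forecaster argued that a weak carbon-sulfur pi bond would be exchanged for a strong carbon-carbon sigma bond, and that the alkene pi bond would be traded for a carbon-oxygen sigma bond. It expected a clearly downhill step, with the ring sulfur-oxygen bond and the neighbouring quaternary centres keeping the energy released from being very large.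

What has to be fixed before any height means anything? What follows is electronic energy at ωB97M-V/def2-TZVP on geometries from B3LYP-D3(BJ)/def2-SVP in the gas phase wherever nothing else is named, with each barrier counted from the separated molecules. The calculation arrives at a barrier in electronic energy above the separated molecules at ωB97M-V/def2-TZVP//B3LYP-D3(BJ)/def2-SVP in the gas phase that comes to 19.6 kcal/mol. As for that height, the blind forecast of 16.0 kcal/mol for the barrier in electronic energy above the separated molecules at ωB97M-V/def2-TZVP//B3LYP-D3(BJ)/def2-SVP in the gas phase was 3.6 kcal/mol too low.

What happens to the figure when the count starts from the complex of the two partners? The same saddle point carries a barrier in electronic energy above the complex of the two partners at ωB97M-V/def2-TZVP//B3LYP-D3(BJ)/def2-SVP in the gas phase that comes to 25.0 kcal/mol. How far apart do the two zeros lie at the level that supplied the geometries? Counted from the complex of the two partners the barrier in electronic energy at B3LYP-D3(BJ)/def2-SVP in the gas phase is 9.2 kcal/mol higher than counted from the separated molecules. One caution: in a basis of this size each partner borrows the other's basis functions once the two are close, which lowers the complex and the transition state by a few kcal/mol against the separated molecules (basis-set superposition).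

Next, how much does the height depend on the method when the structures stay put? Keeping the structures of the saddle point and of the minima on both sides as B3LYP-D3(BJ)/def2-SVP gave them, the barrier in electronic energy above the separated molecules in the gas phase is 7.7 kcal/mol at B3LYP-D3(BJ)/def2-SVP, 12.6 kcal/mol at M06-2X/6-311+G(d,p), 19.5 kcal/mol at M06-2X/def2-TZVP, 16.1 kcal/mol at ωB97X-D/6-311+G(d,p) and 19.6 kcal/mol at ωB97M-V/def2-TZVP. Three shifts remain to be stated. Set against B3LYP-D3(BJ)/def2-SVP, M06-2X/6-311+G(d,p)//B3LYP-D3(BJ)/def2-SVP raises the barrier, counted from the separated molecules, by 4.9 kcal/mol, both in electronic energy in the gas phase. Next, set against B3LYP-D3(BJ)/def2-SVP, M06-2X/def2-TZVP//B3LYP-D3(BJ)/def2-SVP raises the barrier, counted from the separated molecules, by 11.7 kcal/mol, both in electronic energy in the gas phase. Lastly, set against B3LYP-D3(BJ)/def2-SVP, ωB97X-D/6-311+G(d,p)//B3LYP-D3(BJ)/def2-SVP raises the barrier, counted from the separated molecules, by 8.4 kcal/mol, both in electronic energy in the gas phase.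

Where does the step lead once the ring is closed? The path ends with a -21.0 kcal/mol reaction energy in electronic energy between the minima at the two ends of the path at ωB97M-V/def2-TZVP//B3LYP-D3(BJ)/def2-SVP in the gas phase. The calculation also shows a -24.2 kcal/mol reaction energy in electronic energy between the minima at the two ends of the path at B3LYP-D3(BJ)/def2-SVP in the gas phase. The two sides yield a -28.8 kcal/mol reaction energy in electronic energy between the separate, relaxed molecules of the two sides at ωB97M-V/def2-TZVP//B3LYP-D3(BJ)/def2-SVP in the gas phase. The blind forecast of -26.0 kcal/mol for the reaction energy in electronic energy between the separate, relaxed molecules of the two sides at ωB97M-V/def2-TZVP//B3LYP-D3(BJ)/def2-SVP in the gas phase was 2.8 kcal/mol too high.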